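The bonds to be made and broken can be read from the reaction as drawn, `C[CH:1](C)[C:5](C)(C)[NH:2][CH3:6]>>C[C-:5](C)[NH+:2]=[CH2:6].C[CH2:1]C`: C1-H6 forms, while C5-C1 and C6-H6 break. One bond forms and two break in this step. In the reactant `[CH3:6][NH:2][C:5](C)(C)[CH:1](C)C`, C5 carries two methyl groups, N2 and C1. C1 is the central carbon of an isopropyl group, and N2 carries one hydrogen and the methyl carbon C6, which holds H6. The hydrogen H6 has to pass from C6 to C1, and C1 has to part from C5. C1 leaves with its two methyl groups and H6 as propane, `CCC`. The other fragment, `[CH2:6]=[NH+:2][C-:5](C)C`, is drawn with a formal positive charge on N2 and a formal negative charge on C5, and with C6 as a methylene end.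

The saddle point of this step and the minima on both sides of it were optimised at B3LYP-D3(BJ)/def2-SVP in the gas phase. Those geometries were then kept, and B3LYP/def2-SVP and M06-2X/def2-TZVP enter as single points on them. How high is the barrier at each of the three levels? And how large is the difference between each single point and the level at which the geometries were found?

Energies are given in electronic energy at B3LYP-D3(BJ)/def2-SVP in the gas phase, unless something else is named, and a barrier is counted from the minimum at the reactant end of the path. For the step drawn above, the calculation gives a barrier in electronic energy above the minimum at the reactant end of the path at B3LYP-D3(BJ)/def2-SVP in the gas phase that comes to 70.3 kcal/mol. The first of the single points yields a barrier in electronic energy above the minimum at the reactant end of the path at B3LYP/def2-SVP//B3LYP-D3(BJ)/def2-SVP in the gas phase that comes to 69.1 kcal/mol. The second single point comes out with a barrier in electronic energy above the minimum at the reactant end of the path at M06-2X/def2-TZVP//B3LYP-D3(BJ)/def2-SVP in the gas phase that comes to 79.3 kcal/mol.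

The two ends of the path can be set side by side in the same way. How far apart do the minima lie? The optimised structures have a reaction energy of 36.1 kcal/mol in electronic energy between the minima at the two ends of the path at B3LYP-D3(BJ)/def2-SVP in the gas phase. The first single point leads to a reaction energy of 32.0 kcal/mol in electronic energy between the minima at the two ends of the path at B3LYP/def2-SVP//B3LYP-D3(BJ)/def2-SVP in the gas phase. The second brings a reaction energy of 42.0 kcal/mol in electronic energy between the minima at the two ends of the path at M06-2X/def2-TZVP//B3LYP-D3(BJ)/def2-SVP in the gas phase.

Now the differences in the barrier, in the same order of levels. At B3LYP-D3(BJ)/def2-SVP, in electronic energy, the D3(BJ) dispersion term raises the barrier, counted from the minimum at the reactant end of the path, by 1.1 kcal/mol. The remaining single point has a difference of its own. In electronic energy in the gas phase, the change from B3LYP-D3(BJ)/def2-SVP to M06-2X/def2-TZVP//B3LYP-D3(BJ)/def2-SVP raises the barrier, counted from the minimum at the reactant end of the path, by 9.0 kcal/mol.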